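Reading `Br[C:5]#[N+:3][O-:7].C1C[C:4](=[O:1])C1>>Br[C:5]1=[N:3][O:7][C:4]2(CCC2)[O:1]1`, the bonds to make are C5-O1 and O7-C4. Nothing breaks outright: C5-N3 goes from triple to double, and O1-C4 drops to a single bond. The step drawn here, read from left to right, is a 1,3-dipolar cycloaddition of a nitrile oxide to a carbonyl group.

Now the partners, as drawn. The left-hand molecule is bromonitrile oxide, a short chain running from bromine through C5 and N3 to O7. C5 carries the bromine and is triple-bonded to N3. N3 carries the formal plus charge, and O7, on the end of the chain, the formal minus charge. The two atoms that take up new bonds are C5 and O7, the ends of that three-atom unit.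

The right-hand molecule is cyclobutanone. C4 is the carbonyl carbon, double-bonded to O1, and it belongs to a four-membered ring with three methylene carbons, two of them bonded directly to C4. The ring has no substituents. O1 is bonded to C4 alone.

Note the pairing as drawn: C5, the bromine-bearing carbon, goes to the carbonyl oxygen O1, and O7 goes to the carbonyl carbon C4. At the transition state the reacting atoms form a ring of five atoms.

New in the product is a five-membered ring made of C5, N3, O7, C4 and O1, with no formal charges anywhere. C5 now bears bromine, O1 and a double bond to N3. C4 now bears two oxygens, O1 and O7, plus its two methylene neighbours, and it is a spiro centre shared by the new ring and the four-membered ring.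

Counted from the separated molecules: electronic energies, gas phase, geometries from B3LYP-D3(BJ)/def2-SVP throughout. This step's barrier is 15.9 kcal/mol at M06-2X/def2-TZVP and 12.4 kcal/mol at ωB97M-V/def2-TZVP: it moves by -3.5 kcal/mol. For that change the class's median is -3.3 kcal/mol over 42 steps computed alike; eight of ten lie between -3.6 kcal/mol and -2.8 kcal/mol; this step lies inside that span. What to allow for on a next step of this class computed alike: 0.5 kcal/mol around the barrier at M06-2X/def2-TZVP with the class's median added, as in eight of ten or more of these steps. For this step too the sum came within the allowance: 12.6 kcal/mol, 0.2 kcal/mol from its barrier at ωB97M-V/def2-TZVP; taken as it is, the barrier at M06-2X/def2-TZVP misses that at ωB97M-V/def2-TZVP by 3.5 kcal/mol; this step is one of the 42 steps counted.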